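Bonds to make, with the labels of `C=C[N:6]=[N+:7]=[N-:9].CC(=O)OC[C:8]#[C:1]C>>C=C[n:6]1[n:7][n:9][c:8](COC(C)=O)[c:1]1C`: N6-C1 and N9-C8; none breaks. As drawn, from left to right, this step is a 1,3-dipolar cycloaddition of an azide to an alkyne. The azide `C=C[N:6]=[N+:7]=[N-:9]` is vinyl azide: N6 carries the vinyl group and a double bond to N7, N7 has the formal plus charge, and the terminal N9 has the formal minus charge. The alkyne `C[C:1]#[C:8]COC(C)=O` is internal, with its triple bond between C1 and C8. C1 bears a methyl group. C8 bears a methylene group whose oxygen is the alcohol oxygen of an acetate ester. New bond N6-C1 joins the vinyl-bearing nitrogen to the methyl-bearing carbon, and new bond N9-C8 joins the terminal nitrogen to the carbon with the ester side chain. The product `C=C[n:6]1[n:7][n:9][c:8](COC(C)=O)[c:1]1C` is a triazole, a five-membered ring of three nitrogens and two carbons, in the order N6, N7, N9, C8, C1. C1-C8 and N7-N9, multiple bonds in the reactants, are ring bonds in the product. The barriers told here are electronic energies, all at B3LYP-D3(BJ)/def2-SVP; a barrier is counted from the separated molecules; no structure was relaxed in a solvent model: each such model acts on the gas-phase geometries as they are. This step has a barrier of 15.1 kcal/mol in a conductor-like polarizable continuum model of acetonitrile and one of 14.2 kcal/mol in the SMD (solvation model based on density) continuum model of acetonitrile, and the shift is -0.9 kcal/mol. Among the steps counted for the class, 465 in all, the median of the shifts is -1.1 kcal/mol, and -1.3 kcal/mol to -0.8 kcal/mol is the span of eight in ten; this step, itself counted, lies within that span. Should a further step of the class come up, to get the barrier in the SMD model of acetonitrile, take 1.1 kcal/mol off the one in the conductor-like model of acetonitrile; the margin on that is 0.3 kcal/mol, the span's greatest distance from the median; the margin is on the shift alone, not on how true either model is. Carried out on this step, the rule gives 15.1 kcal/mol less 1.1 kcal/mol, that is 14.0 kcal/mol; the calculation in the SMD model of acetonitrile gives 14.2 kcal/mol, a distance of 0.2 kcal/mol, inside the margin; with nothing taken off the gap would be 0.9 kcal/mol.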